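A: In `C/[CH:7]=[CH:8]/[CH2:1][CH2:2]/[CH:9]=[CH:6]/c1cccc(F)c1>>C[C@H:7]([CH:8]=[CH2:1])[C@@H:6](c1cccc(F)c1)[CH:9]=[CH2:2]`, a methyl group sits on C7 and a phenyl ring carrying fluorine sits on C6. C8 and C9 each carry one hydrogen and no other group, and C1 and C2 are the two methylene carbons joined in the middle of the chain.

B: Which bonds change as drawn?

A: C7-C6 forms and C1-C2 breaks. C7-C8 and C9-C6 each drop to a single bond, while C8-C1 and C2-C9 each rise to a double bond. The step drawn here, read from left to right, is a Cope rearrangement.

B: Where were the structures found?

A: The saddle point and the minima on both sides were optimised at B3LYP-D3(BJ)/def2-SVP. At the saddle point the reacting atoms form a ring of six atoms, a boat.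

B: Then two things are open. How high is the barrier on those structures, and what separates the two ends of the step?

A: Unless something else is named, an energy here is an electronic energy at B3LYP-D3(BJ)/def2-SVP in the gas phase and a barrier is counted from the reactant at its lowest located minimum. For this step the calculation gives a barrier of 39.5 kcal/mol at B3LYP-D3(BJ)/def2-SVP in the gas phase, in electronic energy, above the reactant at its lowest located minimum. Across the step there is a reaction energy of 8.1 kcal/mol at B3LYP-D3(BJ)/def2-SVP in the gas phase, in electronic energy, between the reactant and the product, each at its lowest located minimum.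

B: And how far do the numbers differ at other levels? Start with M06-2X/6-311+G(d,p).

A: Each other level is a single point on those same structures. The climb comes out as a barrier of 44.7 kcal/mol at M06-2X/6-311+G(d,p)//B3LYP-D3(BJ)/def2-SVP in the gas phase, in electronic energy, above the reactant at its lowest located minimum. Across the step stands a reaction energy of 5.2 kcal/mol at M06-2X/6-311+G(d,p)//B3LYP-D3(BJ)/def2-SVP in the gas phase, in electronic energy, between the reactant and the product, each at its lowest located minimum.

B: What is the shift against the level of the structures?

A: From B3LYP-D3(BJ)/def2-SVP to M06-2X/6-311+G(d,p)//B3LYP-D3(BJ)/def2-SVP the barrier, counted from the reactant at its lowest located minimum, rises by 5.2 kcal/mol; both barriers are in electronic energy in the gas phase.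

B: Next, ωB97X-D/def2-SVP. What does it give?

A: This single point brings a barrier of 48.5 kcal/mol at ωB97X-D/def2-SVP//B3LYP-D3(BJ)/def2-SVP in the gas phase, in electronic energy, above the reactant at its lowest located minimum. The two ends of the step show a reaction energy of 6.8 kcal/mol at ωB97X-D/def2-SVP//B3LYP-D3(BJ)/def2-SVP in the gas phase, in electronic energy, between the reactant and the product, each at its lowest located minimum. From B3LYP-D3(BJ)/def2-SVP to ωB97X-D/def2-SVP//B3LYP-D3(BJ)/def2-SVP the barrier, counted from the reactant at its lowest located minimum, rises by 9.0 kcal/mol; both barriers are in electronic energy in the gas phase.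

B: And with the other basis set, ωB97X-D/def2-TZVP?

A: The climb now stands as a barrier of 47.7 kcal/mol at ωB97X-D/def2-TZVP//B3LYP-D3(BJ)/def2-SVP in the gas phase, in electronic energy, above the reactant at its lowest located minimum. The two ends of the step show a reaction energy of 6.4 kcal/mol at ωB97X-D/def2-TZVP//B3LYP-D3(BJ)/def2-SVP in the gas phase, in electronic energy, between the reactant and the product, each at its lowest located minimum. From B3LYP-D3(BJ)/def2-SVP to ωB97X-D/def2-TZVP//B3LYP-D3(BJ)/def2-SVP the barrier, counted from the reactant at its lowest located minimum, rises by 8.2 kcal/mol; both barriers are in electronic energy in the gas phase.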